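The ethoxycarbonyl member: `CCOC(=O)[C@H:3]1[CH:2]=[N:6][CH2:5]1>>CCOC(=O)/[CH:3]=[CH:2]\[N:6]=[CH2:5]`. The acetyl member: `CC(=O)[C@H:3]1[CH:2]=[N:6][CH2:5]1>>CC(=O)/[CH:3]=[CH:2]\[N:6]=[CH2:5]`.

As drawn, from left to right, either reaction is a four-electron ring opening of a 1-azetine.

The single change between the two structures is the group on C3: an ethoxycarbonyl group in the ethoxycarbonyl member, an acetyl group in the acetyl member. Each group is attached through its carbonyl carbon. Each reactant is a four-membered ring of three carbons and one nitrogen. Around that ring, C3 is joined to C2, C2 to N6 by a double bond, N6 to C5, and C5 back to C3. C3 also carries one hydrogen, and C5 is a methylene carbon. In both reactions C3-C5 breaks. C3-C2 rises to a double bond, N6-C5 rises to a double bond, and C2-N6 drops to a single bond. The varied group therefore sits directly on C3, an atom that loses a bond. Each product is an open chain: the group on C3, then C2, N6 and a methylene end at C5.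

The kind of energy and the medium stay the same throughout: electronic energy, in the gas phase; the geometries come from B3LYP-D3(BJ)/def2-SVP for both levels; a barrier means, for both members, the height above the reactant at its lowest located minimum; which barrier is the lower is said only for gaps over 1.0 kcal/mol.

The ethoxycarbonyl member's barrier stands at 32.9 kcal/mol and the acetyl member's at 29.5 kcal/mol at B3LYP/def2-SVP; the gap is 3.4 kcal/mol, and the lower barrier is the acetyl member's.

For the ethoxycarbonyl member the barrier at B3LYP-D3(BJ)/def2-SVP is 31.6 kcal/mol, for the acetyl member it is 28.5 kcal/mol; the gap is 3.1 kcal/mol, and the lower barrier is the acetyl member's.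

Between B3LYP/def2-SVP and B3LYP-D3(BJ)/def2-SVP the two barriers move by -1.3 kcal/mol (the ethoxycarbonyl member) and -1.0 kcal/mol (the acetyl member); with its sign, as the acetyl member's barrier less the ethoxycarbonyl member's, the gap reads -3.4 kcal/mol and then -3.1 kcal/mol: a move of 0.3 kcal/mol.

For the 399 pairs counted in this class, which 336 reactions make up, by size, the median move is 0.3 kcal/mol for a barrier and 0.2 kcal/mol for a gap, and eight gaps of ten move by 0.8 kcal/mol or less; among the 266 pairs with a called gap at B3LYP/def2-SVP the order is the same at B3LYP-D3(BJ)/def2-SVP for 254, the other way round for none and too close to call for 12; the count takes in this pair too.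

Should a further pair of this class come up, the gap at B3LYP/def2-SVP carries over to B3LYP-D3(BJ)/def2-SVP as it is, within 0.8 kcal/mol in eight cases of ten; the barriers themselves move somewhat further: 0.3 kcal/mol in the median against 0.2 kcal/mol, less than twice as far; these numbers are on the change of level alone, not on how true either level is.

For this pair the gap's move is 0.3 kcal/mol: within the 0.8 kcal/mol that covers eight cases of ten; the acetyl member has the lower barrier at B3LYP/def2-SVP and at B3LYP-D3(BJ)/def2-SVP alike: the order holds.

How often such an estimate holds was counted on some computed cases of the class; for further cases it may hold less often.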